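How high is the barrier for this step, and what do the changing bonds look like at the saddle point: `c1(-c2cc(n[c:8](c2)[Cl:2])Cl)csc(Nc2cc(C)ccc2)n1.c1(cc[c:7](cc1)[O-:6])F>>c1ccc(C)cc1Nc1scc(n1)-c1c[c:8]([O:6][c:7]2ccc(F)cc2)nc(c1)Cl.[Cl-:2]`?

The forecaster reasoned that the ring nitrogen and the second chlorine would activate C8 towards attack. It reasoned that the negative charge arriving on the ring could rest on that nitrogen.

Let us now fix what the drawing itself tells us. The step is an attack by an anionic nucleophile on a halogen-bearing aromatic carbon. In the reactants O6 carries the negative charge and Cl2 sits on C8. In the products O6 is bonded to C8 and Cl2 is a chloride ion. So C8-O6 forms and C8-Cl2 breaks, and the other chlorine stays on its ring.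

The forecaster reasoned that a delocalised and soft oxygen nucleophile would attack less exothermically than an alkoxide. It expected the transition state to be moderately late for C8-O6. That bond should be well formed there but longer than the final ether bond. The forecaster expected C8-Cl2 to be stretched at the transition state, since expulsion of chloride would be only partly under way.

For the barrier, the forecaster thought the bare anion would bind strongly to the substrate. It thought the amine hydrogen might also hold the phenoxide oxygen at a site remote from C8. It reasoned that giving up that contact should raise the barrier on top of the intrinsic cost of addition.

Now let us open the calculation and take one quantity at a time. OrbMol v2 (a neural network potential) yielded the structures and energies. The zero is the complex of the two partners, with gas-phase electronic energy, unless noted. For the overall change the computation shows a reaction energy of -22.3 kcal/mol, from one end of the path to the other, with the products still together as one complex. The climb to the saddle point comes out as a barrier of 19.0 kcal/mol. The blind guess of 18.0 kcal/mol for the barrier lay 1.0 kcal/mol too low. The path began from a single initial conformer.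

For the bonds and charges, note that bond orders (Wiberg) and charges are from GFN2-xTB. The 4-fluorophenoxide has given up charge at the transition state, and the substrate has taken up charge at the saddle point.

Look now at the forming bond, where the computed structure has C8-O6 measuring 1.85 Å at the transition state. The forecast of 1.85 Å for C8-O6 was right to the printed digit. In the product this bond stands at a C8-O6 distance of 1.36 Å in the path's last minimum. Back at the transition state, the computed structure shows a C8-O6 bond order of 0.41 at the saddle and a C7-O6 bond order of 1.21.

The leaving chlorine remains to be looked at, with a C8-Cl2 bond order of 0.91. Its distance in the reactant is a C8-Cl2 distance of 1.74 Å at the path's reactant end, and the saddle point has C8-Cl2 at 1.78 Å in the transition structure. The forecast of 2.10 Å for C8-Cl2 proved 0.32 Å too long. The potential was built to copy ωB97M-V/def2-TZVPD. The energy of the saddle point was lowered by three tenths of a kcal/mol, to match DFT on related steps.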